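`Clc1ccccc1[C:2]#[N+:5][O-:6].FC(F)(F)[C:4]#[CH:9]>>FC(F)(F)[c:4]1[c:2](-c2ccccc2Cl)[n:5][o:6][cH:9]1`

`Fc1ccc([C:2]#[N+:5][O-:6])cc1.FC(F)(F)[C:4]#[CH:9]>>Fc1ccc(-[c:2]2[n:5][o:6][cH:9][c:4]2C(F)(F)F)cc1`

Each of the two reactions drawn here, read from left to right, is a 1,3-dipolar cycloaddition of a nitrile oxide to an alkyne.

The single change between the two structures is the aryl group on C2: the 2-chlorophenyl member carries a 2-chlorophenyl group there, and the 4-fluorophenyl member a 4-fluorophenyl group. C2 is itself a reacting atom, so in each member the aryl ring is bonded directly to an atom that acquires a new bond. The halogen lies further off, on the aryl ring. In the 2-chlorophenyl member, the chlorine stands on the ring carbon adjacent to the one bonded to C2; in the 4-fluorophenyl member, the fluorine stands on the ring carbon opposite that one.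

The rest of the drawing is common to both members. In each nitrile oxide, C2 is joined to N5 by a triple bond, N5 bears the positive charge, and O6 bears the negative charge. The partner is a terminal alkyne with a C4-C9 triple bond; C4 carries the trifluoromethyl group and C9 carries a hydrogen. Two bonds form, C2-C4 and O6-C9, and no bond breaks as drawn. The former triple bonds C2-N5 and C4-C9 become bonds of the new ring.

Each product is an isoxazole, a five-membered ring of C2, N5, O6, C9 and C4. The aryl group remains on C2, the trifluoromethyl group on C4 and the hydrogen on C9.

The geometries come from B3LYP-D3(BJ)/def2-SVP for both kinds of energy, the harmonic frequencies from the same level; at 1.0 kcal/mol or less a gap counts as too close to call; a barrier means, for both members, the height above the separated molecules; all barriers here come from one level, B3LYP-D3(BJ)/def2-SVP, in the gas phase; the free energies are for 298.15 K, each molecule taken as an ideal gas at 1 atm; at the saddle point the two molecules move as one: of two molecules' translation and rotation only one molecule's is left, and the free energy counts that loss where the electronic energy does not.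

The 2-chlorophenyl member's barrier stands at 6.7 kcal/mol and the 4-fluorophenyl member's at 6.7 kcal/mol in electronic energy; to the tenth there is no gap: too close to call.

In free energy the calculation gives 19.4 kcal/mol for the 2-chlorophenyl member and 18.3 kcal/mol for the 4-fluorophenyl member; the 4-fluorophenyl member's is the lower by 1.1 kcal/mol.

From electronic energy to free energy the 2-chlorophenyl member's barrier moves by +12.7 kcal/mol and the 4-fluorophenyl member's by +11.6 kcal/mol: the gap (the 4-fluorophenyl member's barrier less the 2-chlorophenyl member's) goes from 0.0 kcal/mol to -1.1 kcal/mol and so moves by 1.1 kcal/mol.

Among 182 counted pairs that 139 reactions of the class form, barriers move by 12.2 kcal/mol in the median, gaps by 0.6 kcal/mol, each taken without its sign; in eight of ten pairs the gap moves by 1.2 kcal/mol at most; the order that is called in electronic energy, in 99 pairs, stands in free energy in 81, is turned round in 1 and is too close to call in 17; this pair is one of those counted.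

If a further pair of this class is in question, carry the gap over from electronic energy to free energy unchanged and allow 1.2 kcal/mol, which covers eight cases of ten; a single barrier is another matter: its median move, 12.2 kcal/mol, is at least twice the gap's, 0.6 kcal/mol; these numbers leave aside how near the harmonic treatment comes to the truth.

Here the gap moves by 1.1 kcal/mol, which is within the allowance of 1.2 kcal/mol; the order of the two is too close to call in electronic energy and called in free energy, with the 4-fluorophenyl member the lower.

How often such an estimate holds was counted on some computed cases of the class; for further cases it may hold less often.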